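`C[C:5]1(C)[O:7][C:4]12NC[NH:8]2`

C5 carries two methyl groups, O7 links C5 to C4, C4 also bears a second ring nitrogen beside N8, and N8 bears one hydrogen and the methylene carbon that bridges the two nitrogens: `C[C:5]1(C)[O:7][C:4]12NC[NH:8]2>>C[C:5]1(C)[NH:8]CN[C:4]1=[O:7]`. The class of this step gathers steps that start from one molecule, drawn from two public data sets and recomputed at one level, in each of which, as here, a carbon-nitrogen bond forms, a carbon-nitrogen bond breaks, a carbon-oxygen bond breaks and a carbon-oxygen single bond becomes a double bond. Membership goes by the changing bonds and by which of them share an atom, not by what else the molecule bears; the largest member has 10 non-hydrogen atoms. Read as rings, the reactant is a spiro compound: C4 is the shared atom of an epoxide, made of C4, C5 and O7, and of a four-membered ring holding both nitrogens and the methylene carbon. Neither C4 nor C5 carries a hydrogen, and C5 and N8 share no bond in the reactant; they are joined only through C4. C5-O7 breaks, which opens the epoxide, and N8-C4 breaks, which opens the four-membered ring. C5-N8 forms, and C4-O7 rises to a double bond. At the saddle point the reacting atoms form a ring of four atoms. New in the product is a five-membered ring, a cyclic amide, with C4 as its carbonyl carbon and C5 holding N8 in place of O7. In this class one molecule passes through the saddle point; level, geometries and harmonic frequencies: B3LYP-D3(BJ)/def2-SVP, gas phase; both barriers count from the minimum at the reactant end of the path. The energy that vibrations keep at absolute zero, the zero-point energy, differs between starting point and saddle point: that difference is added to the electronic barrier. With zero-point energy the barrier of this step reads 38.0 kcal/mol, in electronic energy 40.8 kcal/mol: they differ by the correction, -2.8 kcal/mol. Counted over 123 of the class's steps, the correction has a median of -1.9 kcal/mol; the middle four fifths reach from -2.9 kcal/mol to -1.2 kcal/mol; the step told here lies inside that range. To estimate a further step of this class, take 1.9 kcal/mol off its electronic barrier and expect to be within 1.0 kcal/mol, as for at least four in five counted steps. 40.8 kcal/mol less 1.9 kcal/mol leaves 38.9 kcal/mol; computed: 38.0 kcal/mol; the gap, 0.9 kcal/mol, lies inside the margin.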